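The step as drawn is `F[C:1]1=[CH:10][CH2:11][CH2:8][CH:2]=[CH:13]1.CN1C(=O)[CH:5]=[CH:12]C1=O>>F[c:1]1[cH:10][cH:11][cH:8][cH:2][cH:13]1.CN1C(=O)[CH2:5][CH2:12]C1=O`, and its groups can be read from the labels: a fluorine stands on C1 of the carbon ring, and a carbonyl carbon is bonded to each of C5 and C12 in the imide ring. As drawn, from left to right, this step is a transfer of two hydrogens from a dihydroarene to an alkene, drawn as one step. The dihydroarene `F[C:1]1=[CH:10][CH2:11][CH2:8][CH:2]=[CH:13]1` is a six-membered carbon ring with two ring double bonds, and the alkene `CN1C(=O)[CH:5]=[CH:12]C1=O` is a five-membered cyclic imide with a methyl group on nitrogen. The double bonds of the dihydroarene are C1-C10 and C2-C13. Between them lie the neighbouring methylene carbons C11 and C8: C11 is bonded to C10, C8 is bonded to C2, and each carries two hydrogens, with H11 on C11 and H8 on C8 as the ones that leave. The fluorine-bearing carbon C1 is attached to C10 and stands three ring bonds from C8. In the alkene, C5 and C12 are joined by a double bond, and each bears one hydrogen. On the product side stand fluorobenzene, `F[c:1]1[cH:10][cH:11][cH:8][cH:2][cH:13]1`, and the saturated imide `CN1C(=O)[CH2:5][CH2:12]C1=O`. Two bonds form, H11-C5 and H8-C12, and two break, H11-C11 and C8-H8. H11 passes from C11 to C5, and H8 passes from C8 to C12. C5-C12 drops to a single bond, and C5 and C12 each carry two hydrogens in the product. C11-C8, C11-C10, C8-C2 and C13-C1 gain double-bond character in the benzene ring of the product. Both levels are run on one set of geometries, from B3LYP-D3(BJ)/def2-SVP; electronic energies in the gas phase are used throughout; reaction energies are differences between the separate, relaxed molecules of the two sides. At M06-2X/def2-TZVP this step's reaction energy is -42.4 kcal/mol; at ωB97M-V/def2-TZVP it is -41.6 kcal/mol; the shift is +0.8 kcal/mol. Within the class, over 42 counted steps, the same change of level shifts the reaction energy by +0.6 kcal/mol in the median, by +0.4 kcal/mol to +0.8 kcal/mol in eight of ten; this step is among those counted and lies at the upper end of that span. On a further step of the class, add 0.6 kcal/mol to the value at M06-2X/def2-TZVP, and the result estimates its reaction energy at ωB97M-V/def2-TZVP, allowing 0.2 kcal/mol, that span's farthest reach from its median; the margin is on the shift between the two levels alone, not on how accurate either level is. This step by the rule: -42.4 kcal/mol plus 0.6 kcal/mol comes to -41.8 kcal/mol; at ωB97M-V/def2-TZVP the calculation gives -41.6 kcal/mol; 0.2 kcal/mol apart, inside the margin.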